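What could the forecaster see? It had the structures, the bonds that change, the level, the medium and the question. It had no number of the calculation. I start where it started, and I fix the atoms before anything else.

I write the step down: `Clc1cc[n:4]cc1.CC(=O)[CH2:9][Br:3]>>CC(=O)[CH2:9][n+:4]1ccc(Cl)cc1.[Br-:3]`.

The step drawn here, read from left to right, is a Menshutkin-type alkylation of an azine or azole at nitrogen by an alkyl halide.

Partner A is `Clc1cc[n:4]cc1`, which bears N4, and partner B is `CC(=O)[CH2:9][Br:3]`, which bears Br3 and C9.

I read the drawing. Partner A has a six-membered ring with one nitrogen, and a chlorine sits on the ring carbon opposite that nitrogen. That nitrogen is N4. In partner B, C9 is a methylene carbon bonded to Br3 and to the carbonyl carbon. N4-C9 forms. C9-Br3 breaks. On the product side N4 carries a formal positive charge, and Br3 stands alone as bromide. That much is settled by the drawing. Everything past this point needs either a guess or a calculation.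

So I take the guesses, in the forecaster's order. It reasoned that N4 would attack C9 from the back side and drive out bromide. It argued that neutral partners would become an ion pair, and it expected the polar medium to favour that separation of charge. The forecaster thought the chlorine would pull electron density out of the ring. That should weaken the nitrogen as a nucleophile and raise the barrier a little. The forecaster judged that the carbonyl group beside C9 should ease the attack. It assumed that a primary, unhindered carbon would be easy to reach. It thought that bromide would leave readily. The forecaster concluded that these gains should more than make up for the weakened nucleophile. The forecaster guessed a figure for the barrier above the complex of the two partners. The forecaster guessed one length for N4-C9 and one for C9-Br3. It reasoned that the two bonds should be comparable in their progress, and it concluded that the transition state would be central.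

I leave the forecast there and go to the calculation. I commit to the saddle point. The calculation locates a transition state with a single imaginary frequency of 433i cm-1.

The path has a single stage.

The height comes next. Unless the sentence names something else, read every energy as free energy (low modes after Grimme, 1 atm) at ωB97M-V/def2-TZVP on geometries from B3LYP-D3(BJ)/ma-def2-SVP (with p functions on hydrogen) in a conductor-like polarizable continuum model of acetonitrile and every barrier as measured from the complex of the two partners; the geometries were optimised in that medium too.

The step faces a barrier that comes to 17.3 kcal/mol above the complex of the two partners, in free energy (low modes after Grimme, 1 atm) at ωB97M-V/def2-TZVP//B3LYP-D3(BJ)/ma-def2-SVP (with p functions on hydrogen) in a conductor-like polarizable continuum model of acetonitrile.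

The blind forecast of 20.0 kcal/mol for the barrier in free energy (low modes after Grimme, 1 atm) above the complex of the two partners at ωB97M-V/def2-TZVP//B3LYP-D3(BJ)/ma-def2-SVP (with p functions on hydrogen) in a conductor-like polarizable continuum model of acetonitrile was 2.7 kcal/mol too high.

I turn to the two ends of the path. Computed, the step has a -17.8 kcal/mol reaction energy between the minima at the two ends of the path, in free energy (low modes after Grimme, 1 atm) at ωB97M-V/def2-TZVP//B3LYP-D3(BJ)/ma-def2-SVP (with p functions on hydrogen) in a conductor-like polarizable continuum model of acetonitrile.

Now the geometry, one bond at a time. I take the forming bond. The optimised structures have N4-C9 at 1.47 Å at the product end of the path and N4-C9 at 2.13 Å at the transition state.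

The forecast of 2.10 Å for N4-C9 was 0.03 Å too short, which counts as a hit.

The breaking bond comes next. Here the path has C9-Br3 at 1.99 Å at the reactant end of the path and C9-Br3 at 2.42 Å at the transition state.

The forecast of 2.50 Å for C9-Br3 was 0.08 Å too long, which counts as a hit.

Lengths are settled, so I move to the electrons, and I fix my terms. By bond order is meant the Wiberg bond order in the IAO basis, by charge the IAO charge, at B3LYP-D3(BJ)/ma-def2-SVP (with p functions on hydrogen).

Which frontier gap is the narrower? The gap from the HOMO of partner A to the LUMO of partner B at B3LYP-D3(BJ)/ma-def2-SVP (with p functions on hydrogen), 5.7 eV, is smaller than the gap from the HOMO of partner B to the LUMO of partner A at B3LYP-D3(BJ)/ma-def2-SVP (with p functions on hydrogen), 6.1 eV.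

Charge moves as well: partner A has given up 0.31 e of charge at the transition state, and partner B has taken up 0.31 e of charge at the transition state.

I look at the bromine. Br3 has a charge of -0.10 e on Br3 at the reactant end of the path, and then a charge of -0.52 e on Br3 at the transition state.

How far have the bonds come? I read an N4-C9 bond order of 0.32 and a C9-Br3 bond order of 0.50.

N4-C9 has made 33% of its change in bond order, and C9-Br3 has made 48% of its change in bond order.

The motion over the saddle point is the next thing I check. N4-C9 makes up 53% of the stretching of the two forming and breaking bonds in the imaginary mode, and C9-Br3 makes up 47% of the stretching of the two forming and breaking bonds in the imaginary mode.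

One more number on progress. The two forming and breaking bonds have made 40% of their change in bond order on average at the transition state.

That leaves the look of the transition state. The blind forecast that the transition state would be central holds: the transition state is central.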